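Start with what hangs on the reacting atoms. In `COC(=O)[CH:8]=[N+:2]=[N-:7]` the carbon C8 carries one hydrogen and an ester group, and it is bonded to N2, which is bonded to the end nitrogen N7. In `O=S(=O)(c1ccc(Cl)cc1)[C:4]#[N:1]` the carbon C4 of the cyano group is bonded directly to a sulfonyl group bearing a chlorophenyl ring, and N1 is the other end of the triple bond. The change as drawn is `COC(=O)[CH:8]=[N+:2]=[N-:7].O=S(=O)(c1ccc(Cl)cc1)[C:4]#[N:1]>>COC(=O)[C@H:8]1[N:2]=[N:7][N:1]=[C:4]1S(=O)(=O)c1ccc(Cl)cc1`. As drawn, from left to right, this step is a 1,3-dipolar cycloaddition of a diazo compound to a cyano group. Two bonds form, C8-C4 and N7-N1, and the drawn product has a ring of five atoms: C8, N2, N7, N1 and C4. C8-N2 drops to a single bond, and C4-N1 goes from triple to double.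

How high is the barrier to this ring closure? And which number deserves that name, once the kind of energy, the method and the surroundings can all be changed? For the numbers that follow, the level is ωB97M-V/def2-TZVP//B3LYP-D3(BJ)/def2-SVP in the gas phase, the energies are given in electronic energy and a barrier is counted from the separated molecules, unless something else is named. The saddle point then stands at a barrier of 13.0 kcal/mol at ωB97M-V/def2-TZVP//B3LYP-D3(BJ)/def2-SVP in the gas phase, in electronic energy, above the separated molecules.

Now go through the kinds of energy. With zero-point energy included, the step has a barrier of 14.0 kcal/mol at ωB97M-V/def2-TZVP//B3LYP-D3(BJ)/def2-SVP in the gas phase, in electronic energy with zero-point energy, above the separated molecules. Enthalpy gives a barrier of 13.6 kcal/mol at ωB97M-V/def2-TZVP//B3LYP-D3(BJ)/def2-SVP in the gas phase, in enthalpy, above the separated molecules. The free energy of activation is the difference in free energy between the saddle point and the starting molecules, the quantity that enters a rate. The calculation has a barrier of 27.1 kcal/mol at ωB97M-V/def2-TZVP//B3LYP-D3(BJ)/def2-SVP in the gas phase, in free energy (harmonic, 1 atm), above the separated molecules. Treating the low modes differently gives a barrier of 28.3 kcal/mol at ωB97M-V/def2-TZVP//B3LYP-D3(BJ)/def2-SVP in the gas phase, in free energy (low modes after Grimme, 1 atm), above the separated molecules. A change of standard state brings a barrier of 25.2 kcal/mol at ωB97M-V/def2-TZVP//B3LYP-D3(BJ)/def2-SVP in the gas phase, in free energy (harmonic, 1 M), above the separated molecules. With both changes, the step comes out at a barrier of 26.5 kcal/mol at ωB97M-V/def2-TZVP//B3LYP-D3(BJ)/def2-SVP in the gas phase, in free energy (low modes after Grimme, 1 M), above the separated molecules.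

Next, keep the structures and change the method. One set of structures, the saddle point and the minima on both sides as optimised at B3LYP-D3(BJ)/def2-SVP, gives a barrier in electronic energy above the separated molecules in the gas phase of 5.0 kcal/mol at B3LYP-D3(BJ)/def2-SVP, 8.7 kcal/mol at M06-2X/6-31G(d), 14.6 kcal/mol at M06-2X/def2-TZVP and 13.0 kcal/mol at ωB97M-V/def2-TZVP. Counted against the method that made the structures, with B3LYP-D3(BJ)/def2-SVP as the reference, M06-2X/6-31G(d)//B3LYP-D3(BJ)/def2-SVP gives a barrier, counted from the separated molecules, that is 3.7 kcal/mol higher, in electronic energy in the gas phase. In the same comparison, with B3LYP-D3(BJ)/def2-SVP as the reference, M06-2X/def2-TZVP//B3LYP-D3(BJ)/def2-SVP gives a barrier, counted from the separated molecules, that is 9.6 kcal/mol higher, in electronic energy in the gas phase.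

Solvent comes last. The barrier, counted from the separated molecules, moves by 0.7 kcal/mol on the way from the gas phase into a conductor-like polarizable continuum model of acetonitrile, at B3LYP-D3(BJ)/def2-SVP, in electronic energy: the two values count as about the same. Staying with that solvent, the barrier, counted from the separated molecules, moves by 0.8 kcal/mol on the way from the gas phase into the SMD (solvation model based on density) continuum model of acetonitrile, at B3LYP-D3(BJ)/def2-SVP, in electronic energy: the two values count as about the same. Turning to the other solvent, the barrier, counted from the separated molecules, moves by 0.4 kcal/mol on the way from the gas phase into a conductor-like polarizable continuum model of toluene, at B3LYP-D3(BJ)/def2-SVP, in electronic energy: the two values count as about the same. Once more with that solvent, the barrier, counted from the separated molecules, moves by 0.1 kcal/mol on the way from the gas phase into the SMD (solvation model based on density) continuum model of toluene, at B3LYP-D3(BJ)/def2-SVP, in electronic energy: the two values count as about the same.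

The ring closure has a -9.0 kcal/mol reaction energy at ωB97M-V/def2-TZVP//B3LYP-D3(BJ)/def2-SVP in the gas phase, in electronic energy, between the minima at the two ends of the path. The same step shows a -4.9 kcal/mol reaction energy at B3LYP-D3(BJ)/def2-SVP in the gas phase, in electronic energy, between the minima at the two ends of the path.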